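`C/[N:6]=[NH+:5]/[CH-:1]C.C[CH2:7]C`

A methyl group sits on C1 and another on N6 of the first reactant, and two methyl groups sit on C7 of the second, in the reaction `C/[N:6]=[NH+:5]/[CH-:1]C.C[CH2:7]C>>C[NH:6][NH:5][CH:1](C)[CH:7](C)C`. Sorted by what happens to the bonds, this step stands with steps that start from two molecules, from a public data set, recomputed alike, in which likewise a carbon-carbon bond forms, a hydrogen-nitrogen bond forms, a carbon-hydrogen bond breaks and a nitrogen-nitrogen double bond becomes a single bond. The sorting looks at the changing bonds and at which of them share an atom, at nothing beyond in the molecules; the members hold up to 9 non-hydrogen atoms. The first reactant is an open chain in which C1 is joined to N5 by a single bond and N5 to N6 by a double bond. C1 bears the formal negative charge and one hydrogen, N5 bears the formal positive charge and one hydrogen, and N6 bears no hydrogen. The second reactant is propane, whose central carbon C7 carries two hydrogens, H7 among them. The bond C1-C7 forms between the negatively charged carbon and this central carbon. C7-H7 breaks, N6-H7 forms, and N5-N6 drops to a single bond. At the saddle point the reacting atoms C1, N5, N6, H7 and C7 form a ring of five atoms. The product, `C[NH:6][NH:5][CH:1](C)[CH:7](C)C`, carries no formal charges: the new carbon-carbon bond links C1 to C7, and N6 now bears the former H7 beside its methyl group. The geometries come from B3LYP-D3(BJ)/def2-SVP; the barriers, electronic energies in the gas phase, count from the separated molecules. 39.1 kcal/mol at M06-2X/def2-TZVP, 38.5 kcal/mol at ωB97M-V/def2-TZVP: this step's barrier moves by -0.6 kcal/mol between the two. The class's own record, 44 steps computed alike: a median move of -0.9 kcal/mol, eight of ten from -1.4 kcal/mol to -0.1 kcal/mol: this step lies inside that span. Take the barrier at M06-2X/def2-TZVP of a next step computed alike and add the median of its class; the barrier at ωB97M-V/def2-TZVP should lie within 0.8 kcal/mol of that: it held in eight of ten or more of these steps. For this step the sum of 39.1 kcal/mol and the median is 38.2 kcal/mol; the barrier at ωB97M-V/def2-TZVP is 38.5 kcal/mol, 0.3 kcal/mol away, within the allowance; without the median the distance is 0.6 kcal/mol. This step is one of the 44 steps counted.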